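The reactant `c1coc(-c2ccc[c:5]([N:3]=[N+:4]=[N-:2])[n:6]2)c1` carries an azide group on C5 of a pyridine ring, and the ring nitrogen N6 is bonded directly to C5; the product is `c1coc(-c2ccc[c:5]3[n:3][n:4][n:2][n:6]23)c1`. As drawn, from left to right, this step is an azide-tetrazole ring closure. The azide chain runs from C5 through N3 and N4 to the terminal N2, and as drawn N4 bears a formal positive charge and N2 a formal negative one. In the reactant N6 is bonded to C5 and to the pyridine carbon that bears a furan ring. N6-N2 is the one bond that forms, and none breaks. This new bond closes a five-membered ring of C5, N3, N4, N2 and N6, fused to the six-membered ring through the shared C5 and N6. N6 is bonded to three ring atoms in the product, and the formal charges of the azide are gone from the drawing. C5-N3 gains double-bond character. Every barrier is taken from the reactant at its lowest located minimum; a solvent model enters by single points alone, on the geometries optimised in the gas phase; the barriers told here are electronic energies, all at B3LYP-D3(BJ)/def2-SVP. The barrier of this step is 20.1 kcal/mol in the gas phase, 19.6 kcal/mol in a conductor-like polarizable continuum model of toluene; that makes a shift of -0.5 kcal/mol. With 414 steps of this class counted, the median shift of the barrier is -0.6 kcal/mol; eight of ten lie between -0.9 kcal/mol and -0.2 kcal/mol; this step is one of the counted; it lies within that span. Where a further step of this class comes in, the barrier in the conductor-like model of toluene is estimated as the one in the gas phase less 0.6 kcal/mol, in most cases within 0.4 kcal/mol, the farthest that the span runs from its median; the margin is on the shift alone, not on how true the continuum model is; with 0.4 kcal/mol of margin on 0.6 kcal/mol, eight cases of ten share the sign of the shift, while its size runs from -0.9 kcal/mol to -0.2 kcal/mol. Worked through for this step, 20.1 kcal/mol less 0.6 kcal/mol equals 19.5 kcal/mol; in the conductor-like model of toluene the calculation finds 19.6 kcal/mol; the two lie 0.1 kcal/mol apart, inside the margin; without the 0.6 kcal/mol of the rule the gap is 0.5 kcal/mol.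

How often such an estimate holds was counted on some computed cases of the class; for further cases it may hold less often.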